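`F[C:6]([CH:4]=[CH2:8])=[CH2:2].C[C:5]([N+](=O)[O-])=[CH2:9]`

The reacting atoms form a ring of six atoms: C2, C6, C4, C8, C9, C5, and back to C2. Four of those come from the diene `C=CC(=C)F` and two from the alkene `C=C(C)[N+](=O)[O-]`. Whole reaction with labels, for later reference: `F[C:6]([CH:4]=[CH2:8])=[CH2:2].C[C:5]([N+](=O)[O-])=[CH2:9]>>C[C@@:5]1([N+](=O)[O-])[CH2:2][C:6](F)=[CH:4][CH2:8][CH2:9]1`.

Diene first, labelled `F[C:6]([CH:4]=[CH2:8])=[CH2:2]`. Walk along the chain: C2 is a methylene end, double-bonded to C6. C6 carries the fluorine and is single-bonded to C4. C4 carries one hydrogen and is double-bonded to the other methylene end, C8. So the fluorine sits on an inner carbon of the diene, right next to the end C2, and the end C8 has only hydrogens on it.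

Now the alkene, labelled `C[C:5]([N+](=O)[O-])=[CH2:9]`. C9 is a bare methylene end, double-bonded to C5, and C5 carries both substituents: a methyl group and a nitro group. The nitro group is drawn with a positive nitrogen and a negative oxygen, so the molecule is neutral overall.

What happens at these atoms: C8-C9 forms and C2-C5 forms, which ties both ends of the diene to the two alkene carbons. In the same step, C4-C6 rises to a double bond, C8-C4 drops to a single bond, C6-C2 drops to a single bond, and C9-C5 drops to a single bond.

The product is `C[C@]1([N+](=O)[O-])CCC=C(F)C1`, labelled `C[C@@:5]1([N+](=O)[O-])[CH2:2][C:6](F)=[CH:4][CH2:8][CH2:9]1`. It has a six-membered ring with one double bond, and that double bond carries the fluorine on C6 and a hydrogen on C4. C5 is now a ring carbon holding the methyl and nitro groups, bonded to C2 and C9 as well, and it is drawn as a single stereocentre. C2 is the methylene between C6 and C5, so the fluorine-bearing and nitro-bearing carbons are one ring atom apart. C8 and C9 are neighbouring methylenes on the other side of the ring.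

For this reaction's class there is a card, counted over 39 reactions that we computed ourselves; as drawn, each is a Diels-Alder reaction, and each has a path that joins its two ends; all of them are computed here along the path that puts the dienophile's carbonyl, cyano or nitro group exo (away from the diene's inner carbons) and places the carbon that bears it 1,3 to the diene's substituted carbon on the new ring, and pair a 2-substituted open-chain diene with a 1,1-disubstituted alkene. The level is ωB97M-V/def2-TZVP//B3LYP-D3(BJ)/def2-SVP in the gas phase, the energies are electronic, and a barrier counts from the separated molecules. The card's median barrier is 17.6 kcal/mol, and eight of ten of its barriers lie between 15.8 kcal/mol and 18.5 kcal/mol. With each member left out in turn, the median of the others misses its barrier by 1.0 kcal/mol on the mean and comes within two kcal/mol for 90% of them. The card's estimate for this reaction, made without it, comes to 17.6 kcal/mol. Its calculated barrier is 19.0 kcal/mol. That lies over the upper end of the span of the card's middle eight tenths. The estimate is 1.4 kcal/mol too low; this miss is about as large as the card's mean error, 1.0 kcal/mol. At the saddle point, C8-C9 measures 1.99 Å to 2.11 Å in eight of ten of the card's reactions, 2.05 Å by the card's estimate and 2.09 Å in the calculation; C2-C5 measures 2.45 Å to 2.64 Å in eight of ten of the card's reactions, 2.55 Å by the card's estimate and 2.47 Å in the calculation. By how far its bonds have changed, this is an early transition state.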